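Two bonds have to be made in the reaction `O=c1o[cH:9][cH:7][cH:4][cH:5]1.O=C/[CH:8]=[CH:1]/c1ccco1>>O=C[C@H:8]1[C@@H:5]2C(=O)O[C@@H:9]([CH:7]=[CH:4]2)[C@@H:1]1c1ccco1`: C5-C8 and C9-C1. No bond has to be broken outright. As drawn, from left to right, this step is a Diels-Alder reaction of a 2-pyrone with an alkene.

The molecule `O=c1[cH:5][cH:4][cH:7][cH:9]o1` is a six-membered ring of five carbons and one oxygen. The ring oxygen links C9 to an unlabelled carbonyl carbon, and that carbon is bonded to C5, which makes the ring a cyclic ester. The other ring atoms form the chain C9, C7, C4, C5, drawn with double bonds at C7-C9 and C5-C4 and a single bond at C4-C7. Each of these four carbons carries one hydrogen. Its partner `O=C/[CH:8]=[CH:1]/c1ccco1` is an aldehyde with a double bond at C8-C1. C8 carries the formyl group and one hydrogen; C1 carries one hydrogen and a furan ring, attached through the ring carbon next to the furan oxygen. On the product side, `O=C[C@@H:8]1[C@@H:1](c2ccco2)[C@@H:9]2[CH:7]=[CH:4][C@H:5]1C(=O)O2` is a bridged bicyclic lactone with C5 and C9 as its bridgeheads, linked by three bridges of two atoms each: the ester carbon and oxygen, C4 and C7, and C8 and C1. C7-C9, C5-C4 and C8-C1 each drop to a single bond, and C4-C7 rises to a double bond. In the product, C5, C8, C1 and C9 each bear one hydrogen and are drawn with a defined configuration.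

Both levels are run on one set of geometries, from B3LYP-D3(BJ)/def2-SVP; all energies are electronic energies in the gas phase; each reaction energy is taken between the separate, relaxed molecules of the two sides. This step's reaction energy reads -15.4 kcal/mol at B3LYP-D3(BJ)/def2-SVP and -7.7 kcal/mol at B3LYP-D3(BJ)/def2-TZVP; the shift is +7.7 kcal/mol. In this class, with 317 steps counted, shifts run from +6.2 kcal/mol to +8.4 kcal/mol in eight cases of ten, with a median of +7.0 kcal/mol; among those counted, this step lies inside that span. For a further step in this class, add 7.0 kcal/mol to its reaction energy at B3LYP-D3(BJ)/def2-SVP to estimate the one at B3LYP-D3(BJ)/def2-TZVP, with a margin of 1.4 kcal/mol (how far that span reaches from its median); what the margin covers is the shift's spread among the counted steps, not the error of either level. Applied to this step, the rule turns -15.4 kcal/mol into -8.4 kcal/mol (plus 7.0 kcal/mol), where B3LYP-D3(BJ)/def2-TZVP gives -7.7 kcal/mol; the two values lie 0.7 kcal/mol apart, inside the margin. With the geometries unchanged, a better level, ωB97M-V/def2-TZVP, gives this step a reaction energy of -23.1 kcal/mol.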